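Six atoms make up the ring in which the bonds change, and the reaction as drawn names them: `CO/[CH:8]=[CH:1]/[CH:5]=[CH:4]/C.FC(F)[CH:3]=[O:9]>>CO[C@H:8]1[CH:1]=[CH:5][C@@H:4](C)[C@@H:3](C(F)F)[O:9]1`.

As drawn, from left to right, this step is a hetero-Diels-Alder reaction of a diene with a heterodienophile.

What happens to the bonds? Four of the ring atoms, C8, C1, C5 and C4, belong to the chain, where C8 carries the methoxy group and C4 the methyl group. The other two, C3 and O9, belong to the aldehyde, where C3 carries the difluoromethyl group. Two bonds form: C4-C3 and C8-O9. C5-C1 rises to a double bond. C4-C5 and C1-C8 drop to single bonds, and C3-O9 drops to a single bond. The transition state is endo, with the difluoromethyl group as the reference group.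

How high is this saddle point? And what becomes of the number when the kind of energy changes?

One convention comes first: unless the sentence names something else, read every energy as electronic energy at ωB97M-V/def2-TZVP on geometries from B3LYP-D3(BJ)/def2-SVP in the gas phase and every barrier as measured from the separated molecules. For the bare electronic energy, the calculation gives a barrier of 12.6 kcal/mol above the separated molecules, in electronic energy at ωB97M-V/def2-TZVP//B3LYP-D3(BJ)/def2-SVP in the gas phase.

What does the zero-point energy of the vibrations do to this figure? The saddle point now stands at a barrier of 14.5 kcal/mol above the separated molecules, in electronic energy with zero-point energy at ωB97M-V/def2-TZVP//B3LYP-D3(BJ)/def2-SVP in the gas phase. Counted as a shift, at B3LYP-D3(BJ)/def2-SVP in the gas phase, electronic energy with zero-point energy in place of electronic energy raises the barrier, counted from the separated molecules, by 1.9 kcal/mol.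

Where does enthalpy place it? Here the computed value is a barrier of 13.6 kcal/mol above the separated molecules, in enthalpy at ωB97M-V/def2-TZVP//B3LYP-D3(BJ)/def2-SVP in the gas phase.

And free energy, with every vibration treated as harmonic? The calculation arrives at a barrier of 28.1 kcal/mol above the separated molecules, in free energy (harmonic, 1 atm) at ωB97M-V/def2-TZVP//B3LYP-D3(BJ)/def2-SVP in the gas phase. Counted as a shift, at B3LYP-D3(BJ)/def2-SVP in the gas phase, free energy (harmonic, 1 atm) in place of electronic energy raises the barrier, counted from the separated molecules, by 15.5 kcal/mol.

How much depends on the softest vibrations? The treatment of low modes after Grimme places each vibration's entropy between that of a harmonic oscillator and that of a free rotor, the softer the vibration the closer to the rotor, and it keeps zero-point energy and enthalpy harmonic. With this treatment the saddle point lies at a barrier of 28.5 kcal/mol above the separated molecules, in free energy (low modes after Grimme, 1 atm) at ωB97M-V/def2-TZVP//B3LYP-D3(BJ)/def2-SVP in the gas phase. Counted as a shift, at B3LYP-D3(BJ)/def2-SVP in the gas phase, free energy (low modes after Grimme, 1 atm) in place of electronic energy raises the barrier, counted from the separated molecules, by 15.9 kcal/mol.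

What remains is the standard state. The harmonic treatment then yields a barrier of 26.2 kcal/mol above the separated molecules, in free energy (harmonic, 1 M) at ωB97M-V/def2-TZVP//B3LYP-D3(BJ)/def2-SVP in the gas phase. The treatment after Grimme yields a barrier of 26.6 kcal/mol above the separated molecules, in free energy (low modes after Grimme, 1 M) at ωB97M-V/def2-TZVP//B3LYP-D3(BJ)/def2-SVP in the gas phase.

Where does the step lead?

The calculation reports a -30.2 kcal/mol reaction energy between the minima at the two ends of the path, in electronic energy at B3LYP-D3(BJ)/def2-SVP in the gas phase.

The path ends with a -33.7 kcal/mol reaction energy between the minima at the two ends of the path, in electronic energy at ωB97M-V/def2-TZVP//B3LYP-D3(BJ)/def2-SVP in the gas phase.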